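Two bonds have to break in `C[C@@H:7]1[C:3](c2ccccc2F)=[CH:5][CH2:6][S:1]1(=O)=O>>C/[CH:7]=[C:3](/c1ccccc1F)[CH:5]=[CH2:6].O=[S:1]=O`: C7-S1 and C6-S1, the two links from the sulfur to the ring carbons. No new bond joins two atoms that stand apart in the reactant. What changes besides is the order of bonds already present: C3-C5 drops to a single bond, C7-C3 rises to a double bond, and C5-C6 rises to a double bond. In the reactant, S1 closes a five-membered ring with C7, C3, C5 and C6. C7 bears the methyl group and C3 bears the fluorophenyl group, and both groups stay on those atoms in the product. On the right of the arrow the ring is gone: the four carbons form an open chain with a double bond at each end, and S1 leaves with both its oxygens as a separate molecule.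

The step drawn here, read from left to right, is a cheletropic loss of sulfur dioxide from a 3-sulfolene to a diene.

The saddle point between these two sides and the minima on both sides were optimised at B3LYP-D3(BJ)/def2-SVP; M06-2X/def2-TZVP and PBE0-D3(BJ)/def2-SVP enter as single points on those geometries. What does going from the geometry's own level to each of the other two do to the barrier of this saddle point? How high is the barrier at each level, once those shifts are stated? And what energy separates the reactant from the two separate products at each level?

Energies are given in electronic energy at B3LYP-D3(BJ)/def2-SVP in the gas phase, unless something else is named, and a barrier is counted from the reactant at its lowest located minimum.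

Take the shifts in turn, beginning with the first of the two other levels: going from B3LYP-D3(BJ)/def2-SVP to M06-2X/def2-TZVP//B3LYP-D3(BJ)/def2-SVP, in electronic energy in the gas phase, raises the barrier, counted from the reactant at its lowest located minimum, by 12.8 kcal/mol. For the second of them, going from B3LYP-D3(BJ)/def2-SVP to PBE0-D3(BJ)/def2-SVP//B3LYP-D3(BJ)/def2-SVP, in electronic energy in the gas phase, raises the barrier, counted from the reactant at its lowest located minimum, by 7.9 kcal/mol.

Now the barriers themselves, for the loss of S1 from the ring. With the saddle point and the minima on both sides kept as optimised at B3LYP-D3(BJ)/def2-SVP, the barrier in electronic energy above the reactant at its lowest located minimum in the gas phase comes to 23.3 kcal/mol at B3LYP-D3(BJ)/def2-SVP, 36.1 kcal/mol at M06-2X/def2-TZVP and 31.2 kcal/mol at PBE0-D3(BJ)/def2-SVP.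

The two sides of the arrow remain, the closed ring on the left and the open chain with its departed sulfur dioxide on the right. The step carries a 12.6 kcal/mol reaction energy in electronic energy between the separate, relaxed molecules of the two sides at B3LYP-D3(BJ)/def2-SVP in the gas phase. Next comes a 20.6 kcal/mol reaction energy in electronic energy between the separate, relaxed molecules of the two sides at M06-2X/def2-TZVP//B3LYP-D3(BJ)/def2-SVP in the gas phase. The remaining entry for this step is a 23.6 kcal/mol reaction energy in electronic energy between the separate, relaxed molecules of the two sides at PBE0-D3(BJ)/def2-SVP//B3LYP-D3(BJ)/def2-SVP in the gas phase.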